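`CO[C:6]1=[C:9](C=O)[C@H:1]2CC[C@@H:4]1[C:3]2=[O:5]>>CO[C:6]1=[CH:4]CC[CH:1]=[C:9]1C=O.[C-:3]#[O+:5]`

`CO[C:6]1=[C:9](C2CC2)[C@@H:1]2CC[C@H:4]1[C:3]2=[O:5]>>CO[C:6]1=[CH:4]CC[CH:1]=[C:9]1C1CC1.[C-:3]#[O+:5]`

Taken from left to right as drawn, the one reaction is a cheletropic loss of carbon monoxide from a cyclic ketone to a diene and so is the other.

The single change between the two structures is the group on C9: a formyl group in the formyl member, a cyclopropyl group in the cyclopropyl member. On the left-hand side of each reaction stands one molecule, a bicyclic ketone with seven ring atoms. On the right-hand side stand two molecules: a diene with a six-membered ring, and carbon monoxide. In the ketone, C3 carries O5 and bridges C1 and C4, and the ring double bond lies between C9 and C6. In both members, C1-C3 and C4-C3 break, and C3 and O5 make up the carbon monoxide. C1-C9 and C6-C4 each rise to a double bond, C9-C6 drops to a single bond, and C3-O5 rises to a triple bond. On the left-hand side the changed group sits on C9, an atom whose bonds change, and C9 is bonded to C1, one of the two carbons whose bond to C3 breaks. C3 lies two bonds from C9. On the right-hand side the group sits on C9 as an inner carbon of the diene, between the double bond to C1 and the single bond to C6.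

The same structures, those optimised at B3LYP-D3(BJ)/def2-SVP, are used at both levels; gas phase and electronic energy are common to the four reaction energies; a reaction energy is, for both members, the difference between the separate, relaxed molecules of the two sides, left-hand side subtracted from right-hand side; a difference of 1.0 kcal/mol or less is too close to call; above that, the lower reaction energy is the more negative or less positive one. The formyl member's reaction energy at B3LYP/def2-SVP amounts to 8.3 kcal/mol, the cyclopropyl member's to 5.1 kcal/mol; the cyclopropyl member's reaction energy is the lower of the two, by 3.2 kcal/mol. Taken at B3LYP-D3(BJ)/def2-SVP, the reaction energy is 12.8 kcal/mol in the formyl member's case and 9.3 kcal/mol in the cyclopropyl member's: a difference of 3.5 kcal/mol, and the cyclopropyl member lies lower. Subtracting the formyl member's reaction energy from the cyclopropyl member's gives the energy of a formal exchange: the cyclopropyl member's reaction forwards, the formyl member's backwards. As the level changes, the formyl member's reaction energy shifts by +4.5 kcal/mol, the cyclopropyl member's by +4.2 kcal/mol; with its sign, the difference is -3.2 kcal/mol before and -3.5 kcal/mol after the change, 0.3 kcal/mol apart. In this class, where 320 pairs of 264 reactions are counted, one reaction energy shifts by 3.9 kcal/mol and a pair's difference by 0.2 kcal/mol (median sizes); in eight pairs out of ten the difference changes by 0.4 kcal/mol at most; for the 192 pairs that can be ranked at B3LYP/def2-SVP, the ranking at B3LYP-D3(BJ)/def2-SVP is the same in 178, reversed in none and too close to call in 14; that count includes this pair. Given a further pair from this class, take the difference as it stands at B3LYP/def2-SVP and use that value at B3LYP-D3(BJ)/def2-SVP: eight pairs out of ten stay within 0.4 kcal/mol; the lower member stays the lower in 178 of 192 pairs that can be ranked; the 0.2 kcal/mol of a difference compares with 3.9 kcal/mol for a reaction energy on its own: at least double; the counts compare one setting with the other and give no verdict on either level. In this pair the difference changes by 0.3 kcal/mol, within the rule's 0.4 kcal/mol; the cyclopropyl member stays the lower member, at B3LYP/def2-SVP and at B3LYP-D3(BJ)/def2-SVP.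

How often such an estimate holds was counted on some computed cases of the class; for further cases it may hold less often.

On the same geometries the more reliable ωB97M-V/def2-TZVP gives reaction energies of +7.5 kcal/mol for the formyl member and +5.5 kcal/mol for the cyclopropyl member.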